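A: Which bonds change in this step, and how high is its barrier?

B: Take the groups at the reacting atoms straight from the drawing, `CC/[CH:5]=[N+:4](/C)[O-:6].N#CC[C:8]#[CH:2]>>CC[C@@H:5]1[N:4](C)[O:6][C:8](CC#N)=[CH:2]1`. The step drawn here, read from left to right, is a 1,3-dipolar cycloaddition of a nitrone to an alkyne. The nitrone `CC/[CH:5]=[N+:4](/C)[O-:6]` has an ethyl group and one hydrogen on C5, a methyl group on N4, a formal positive charge on N4 and a formal negative charge on O6. The alkyne `N#CC[C:8]#[CH:2]` is terminal, with one hydrogen on C2 and a cyanomethyl group on C8: a methylene carbon joined to the cyano group. Two bonds form, C5-C2 and O6-C8. C5-N4 drops to a single bond, and C2-C8 drops to a double bond. The product `CC[C@@H:5]1[N:4](C)[O:6][C:8](CC#N)=[CH:2]1` is a ring of five atoms, in the sequence C5, N4, O6, C8, C2, with no formal charges. C5 is a stereocentre, drawn with one configuration.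

All barriers rest on electronic energies from B3LYP-D3(BJ)/def2-SVP; barriers are heights above the separated molecules; the geometries are those optimised in the gas phase, and a solvent model enters by single-point energies on them. This step's barrier is 5.9 kcal/mol in the gas phase and 10.4 kcal/mol in a conductor-like polarizable continuum model of acetonitrile; that makes a shift of +4.5 kcal/mol. In the class as counted, 473 steps, a median shift of +3.8 kcal/mol is found, and a span of +2.3 kcal/mol to +5.1 kcal/mol for eight of ten; this step is one of the counted; it lies within that span. Where a further step of this class comes in, the class's rule gives that step's barrier in the conductor-like model of acetonitrile as the one in the gas phase plus 3.8 kcal/mol, plus or minus 1.5 kcal/mol, the span's greatest distance from the median; what the margin covers is the shift's spread among the counted steps, not a model's error. Worked through for this step, 5.9 kcal/mol plus 3.8 kcal/mol equals 9.7 kcal/mol, beside 10.4 kcal/mol computed in the conductor-like model of acetonitrile; the two lie 0.7 kcal/mol apart, inside the margin; with nothing added the gap would be 4.5 kcal/mol.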